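`CC(C)(C)[N+:9](=[CH2:7])[O-:8].O=C(C(F)(F)F)[CH:3]=[CH2:6]`

What does the group on C3 do to the barrier and to the transition state of the ring closure between a nitrone and a terminal alkene?

The dipole is the same in both members: `CC(C)(C)[N+:9](=[CH2:7])[O-:8]`, with a tert-butyl group on N9 and the three atoms C7, N9 and O8 in its reacting array. The alkene partner is `O=C(C(F)(F)F)[CH:3]=[CH2:6]` in the trifluoroacetyl member and `C[CH:3]=[CH2:6]` in the methyl member. The varied group stands on C3, one of the two alkene carbons that receive a new bond, and C3 is joined to the terminal carbon C6. For the trifluoroacetyl member the reaction as drawn is `CC(C)(C)[N+:9](=[CH2:7])[O-:8].O=C(C(F)(F)F)[CH:3]=[CH2:6]>>CC(C)(C)[N:9]1[CH2:7][CH2:6][C@@H:3](C(=O)C(F)(F)F)[O:8]1`. Two bonds form, C7-C6 and O8-C3, and a ring of five atoms closes. In the same step C7-N9 drops to a single bond and C6-C3 drops to a single bond.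

The forecaster reasoned that propene would be a rather unpolarized alkene with little help from its methyl group. The forecaster judged the trifluoroacetyl group to be among the strongest electron-withdrawing groups. That group should pull the empty orbital of the alkene down in energy. It should also polarize the double bond and make C6 the natural site for attack by C7. The forecaster expected the trifluoroacetyl member to have the clearly lower barrier. It guessed a size for the gap as well.

Unless the sentence names something else, read every energy as electronic energy at ωB97M-V/def2-TZVP on geometries from B3LYP-D3(BJ)/def2-SVP in the gas phase and every barrier as measured from the separated molecules. The members are compared by their exo transition states, and the endo ones are left out. The blind forecast that the trifluoroacetyl member would have the lower barrier holds: the barrier in electronic energy above the separated molecules at ωB97M-V/def2-TZVP//B3LYP-D3(BJ)/def2-SVP in the gas phase for the trifluoroacetyl member, 4.5 kcal/mol, is lower than that for the methyl member, 11.9 kcal/mol. On the size of the effect, the blind forecast of 5.0 kcal/mol for the gap by which the trifluoroacetyl member would lie below the other, both barriers taken in electronic energy above the separated molecules at ωB97M-V/def2-TZVP//B3LYP-D3(BJ)/def2-SVP in the gas phase, came out 2.4 kcal/mol too small. In the calculation, the barrier in electronic energy above the separated molecules at ωB97M-V/def2-TZVP//B3LYP-D3(BJ)/def2-SVP in the gas phase of the trifluoroacetyl member lies 7.4 kcal/mol below that of the methyl member. For the geometries' own method, the barrier in electronic energy above the separated molecules at B3LYP-D3(BJ)/def2-SVP in the gas phase for the trifluoroacetyl member, -2.5 kcal/mol, is lower than that for the methyl member, 6.9 kcal/mol.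

Now to the transition state of each member. The bond orders are of Wiberg's kind, in the IAO basis, at B3LYP-D3(BJ)/def2-SVP. The varied group stands on C3. Next to ask about is O8-C3, the bond made at that atom. The share of its change in bond order that O8-C3 has made at the transition state of the methyl member, 35%, is larger than that at the transition state of the trifluoroacetyl member, 21%. The other alkene carbon carries C7-C6. The share of its change in bond order that C7-C6 has made at the transition state of the methyl member, 43%, is smaller than that at the transition state of the trifluoroacetyl member, 49%. At the transition state of the trifluoroacetyl member, O8-C3 is less advanced than C7-C6. Across the two forming bonds, the mean share of their change in bond order that the two forming bonds have made at the transition state of the methyl member, 39%, and that at the transition state of the trifluoroacetyl member, 35%, are about the same. As for how evenly they change, the synchronicity at the transition state of the trifluoroacetyl member, 0.59, is smaller than that at the transition state of the methyl member, 0.90. On the position along the path, the transition state is early in both members. At the end of the step stands the closed ring, and the reaction energy in electronic energy between the separate, relaxed molecules of the two sides at ωB97M-V/def2-TZVP//B3LYP-D3(BJ)/def2-SVP in the gas phase for the methyl member, -35.9 kcal/mol, is lower than that for the trifluoroacetyl member, -33.9 kcal/mol.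

Does the share of O8-C3 go along with the barrier in this pair?

In this pair the lower barrier in electronic energy above the separated molecules at ωB97M-V/def2-TZVP//B3LYP-D3(BJ)/def2-SVP in the gas phase goes with the smaller share of its change in bond order that O8-C3 has made at the transition state.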